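`CCC(=O)[C@H:6]1[CH2:2][C:5](C(F)(F)F)=[N:3]1>>CCC(=O)/[CH:6]=[N:3]/[C:5](C(F)(F)F)=[CH2:2]`

`CC(=O)c1ccc([C@@H:6]2[CH2:2][C:5](C(F)(F)F)=[N:3]2)cc1>>CC(=O)c1ccc(/[CH:6]=[N:3]/[C:5](C(F)(F)F)=[CH2:2])cc1`

The pair shown is made of two reactions of a single class: from left to right as drawn, a four-electron ring opening of a 1-azetine each time.

Both the propanoyl member and the 4-acetylphenyl member start from the same four-membered ring, made up of C2, C5, N3 and C6. On the left-hand side of each reaction, C2 is a methylene carbon bonded to C5 and C6, C5 bears a trifluoromethyl group and is double-bonded to N3, and C6 carries one hydrogen and the group that varies. The right-hand side of each reaction has no ring at this position: it is an open chain running from a terminal methylene carbon, C2, through C5 and N3 to C6. C2-C6 breaks. C2-C5 rises to a double bond, and N3-C6 rises to a double bond. C5-N3 drops to a single bond.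

The one group that is changed stands on C6, an atom whose bonds change, on both sides of each reaction. In the propanoyl member, the carbonyl carbon of the propanoyl group is bonded directly to C6. In the 4-acetylphenyl member, a benzene ring is bonded to C6 through one of its ring carbons, and the acetyl group stands on the opposite ring carbon, further off from the atoms whose bonds change.

Neither the kind of energy nor the level changes: each number is an electronic reaction energy at B3LYP-D3(BJ)/def2-SVP; both reaction energies are defined alike: the difference between the reactant and the product, each at its lowest located minimum, with the left-hand side subtracted; the same structures, those optimised in the gas phase, are used in both media; a difference of 1.0 kcal/mol or less is too close to call; above that, the lower reaction energy is the more negative or less positive one.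

The propanoyl member's reaction energy in the gas phase amounts to -10.0 kcal/mol, the 4-acetylphenyl member's to -14.5 kcal/mol: the 4-acetylphenyl member is lower in reaction energy by 4.5 kcal/mol.

The propanoyl member has a reaction energy of -8.6 kcal/mol in a conductor-like polarizable continuum model of acetonitrile, the 4-acetylphenyl member one of -12.8 kcal/mol, so that the 4-acetylphenyl member lies 4.2 kcal/mol lower.

The difference, the 4-acetylphenyl member's reaction energy less the propanoyl member's, is what a formal exchange would cost or give: the 4-acetylphenyl member's reaction forwards together with the propanoyl member's backwards.

The propanoyl member's reaction energy shifts by +1.4 kcal/mol between the gas phase and the conductor-like model of acetonitrile; the 4-acetylphenyl member's shifts by +1.7 kcal/mol: the difference goes from -4.5 kcal/mol to -4.2 kcal/mol, a change of 0.3 kcal/mol.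

In this class, where 313 pairs of 264 reactions are counted, a reaction energy shifts by 0.9 kcal/mol in the median, a difference by 0.4 kcal/mol (sizes only); eight in ten differences change by 0.8 kcal/mol at most; of 232 pairs with a lower member in the gas phase, that member is still the lower in the conductor-like model of acetonitrile in 218, the other one in none, and the call is too close in 14; this pair was itself counted.

On a further pair from this class, carry the difference in the gas phase over unchanged; eight times out of ten the difference in the conductor-like model of acetonitrile lies within 0.8 kcal/mol of that; the ranking is kept in 218 of 232 ranked pairs; single reaction energies are shifted at least twice as much, 0.9 kcal/mol against 0.4 kcal/mol in the median; the 0.8 kcal/mol reflects how the differences scatter, not how accurate the continuum model is.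

This pair's own difference changes by 0.3 kcal/mol between the two settings, within the rule's 0.8 kcal/mol; the ranking is the same both times: the 4-acetylphenyl member lies lower in the gas phase and in the conductor-like model of acetonitrile.

How often such an estimate holds was counted on some computed cases of the class; for further cases it may hold less often.

On the same geometries the more reliable ωB97M-V/def2-TZVP gives gas-phase reaction energies of -4.0 kcal/mol for the propanoyl member and -7.5 kcal/mol for the 4-acetylphenyl member.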